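Question: for the step `[N-:4]=[N+:3]=[O:6].C[C:8]#[C:2]c1ccccc1Cl>>C[c:8]1[n:4][n:3][o:6][c:2]1-c1ccccc1Cl`, how high is the barrier, how long are the two new bonds at the transition state, and how far along the path does that transition state stand?

The forecaster thought that nitrous oxide would make a reluctant dipole. Bending this linear molecule toward the alkyne should be costly. An alkyne should also be a poor partner, with a stiff pi system and two carbons that would have to change their hybridization. The forecaster concluded that these costs would show in the barrier. The forecaster reasoned that the two new bonds would grow unevenly. It reasoned that the terminal nitrogen would engage the alkyne more strongly than the oxygen. The nitrogen-carbon distance should therefore be the shorter at the transition state, and the oxygen-carbon distance should stay the longer. The forecaster judged that the strong release of energy on closing the ring would stand against a dipole and an alkyne already bent at the transition state. The forecaster concluded that the transition state should sit midway along the path, neither early nor late.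

The structures themselves can be read next. As drawn, from left to right, this step is a 1,3-dipolar cycloaddition of nitrous oxide to an alkyne. Partner A is `[N-:4]=[N+:3]=[O:6]`, which bears N3, N4 and O6, and partner B is `C[C:8]#[C:2]c1ccccc1Cl`, which bears C2 and C8. Partner B joins C2 and C8 by the triple bond. C8 bears the methyl group and C2 the benzene ring with the ortho chlorine. Partner A is a chain of three atoms with N3 in the middle, N4 at one end and O6 at the other. Two bonds form, O6-C2 and N4-C8. They close a five-membered ring that runs through C2, C8, N4, N3 and O6, and the methyl group and the chlorinated benzene ring stay on it as substituents.

The calculation now takes over, and energy is the first thing to settle. Unless something else is named, an energy here is an electronic energy at M06-2X/def2-TZVP on geometries from B3LYP-D3(BJ)/def2-SVP in the gas phase and a barrier is counted from the separated molecules. Across the whole step it places a reaction energy that comes to -39.5 kcal/mol between the separate, relaxed molecules of the two sides, in electronic energy at M06-2X/def2-TZVP//B3LYP-D3(BJ)/def2-SVP in the gas phase. As for the route from the two molecules to the ring, the path runs in one stage. What does the climb to the saddle point cost? In the calculation, the barrier in electronic energy above the separated molecules in the gas phase, always with the saddle point and the minima on both sides as optimised at B3LYP-D3(BJ)/def2-SVP, comes to 24.5 kcal/mol at B3LYP-D3(BJ)/def2-SVP, 28.1 kcal/mol at B3LYP/6-31G(d), 27.5 kcal/mol at PBE0-D3(BJ)/def2-TZVP, 29.6 kcal/mol at ωB97X-D/def2-SVP and 33.8 kcal/mol at M06-2X/def2-TZVP. The blind forecast of 28.0 kcal/mol for the barrier in electronic energy above the separated molecules at M06-2X/def2-TZVP//B3LYP-D3(BJ)/def2-SVP in the gas phase proved 5.8 kcal/mol too low.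

The climb can then be divided between the two molecules, by taking each one at its saddle-point shape and setting that beside its relaxed form. The 30.2 kcal/mol of electronic energy to distort partner A, the 11.3 kcal/mol of electronic energy to distort partner B and the electronic interaction energy of -17.0 kcal/mol between them add up to the barrier of 24.5 kcal/mol in electronic energy above the separated molecules at B3LYP-D3(BJ)/def2-SVP in the gas phase. Set side by side, the electronic distortion energy of partner B at B3LYP-D3(BJ)/def2-SVP in the gas phase, 11.3 kcal/mol, is smaller than that of partner A, 30.2 kcal/mol. The frontier orbitals offer two pairings across the partners. The gap from the HOMO of partner A to the LUMO of partner B at B3LYP-D3(BJ)/def2-SVP, 8.3 eV, is larger than the gap from the HOMO of partner B to the LUMO of partner A at B3LYP-D3(BJ)/def2-SVP, 5.8 eV. Bond orders and charges need one definition here: by bond order is meant the Wiberg bond order in the IAO basis, by charge the IAO charge, at B3LYP-D3(BJ)/def2-SVP. Charge does move between the partners: partner A has taken up 0.12 e of charge at the transition state, and partner B has given up 0.12 e of charge at the transition state.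

The geometry comes next, and the bonds as they stand in the ring give the scale for it. The path ends with O6-C2 measuring 1.34 Å at the product end of the path and N4-C8 measuring 1.38 Å. The optimised saddle point has O6-C2 measuring 2.24 Å at the transition state. The forecast of 2.40 Å for O6-C2 proved 0.16 Å too long. For the other new bond, the computed structure has N4-C8 measuring 1.97 Å. The forecast of 2.20 Å for N4-C8 proved 0.23 Å too long.

Bond orders describe the same structure in another way. The new bonds carry a bond order of 0.23 for O6-C2 and a bond order of 0.41 for N4-C8. Inside the two partners the calculation has a bond order of 1.44 for O6-N3, a bond order of 2.09 for N3-N4 and a bond order of 2.36 for C2-C8. How far along the path does this structure stand? O6-C2 has made 20% of its change in bond order, and N4-C8 has made 33% of its change in bond order. On average the two forming bonds stand at 26% of their change in bond order. The blind forecast that the transition state would be central does not hold: the transition state is early.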